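Start with the groups on the reacting atoms, as drawn: `C[N-:8][N+:9]#[C:4]C(F)(F)F.CC[C:2]#[C:1]C>>CC[c:2]1[n:8](C)[n:9][c:4](C(F)(F)F)[c:1]1C`. The step drawn here, read from left to right, is a 1,3-dipolar cycloaddition of a nitrile imine to an alkyne.

The nitrile imine `C[N-:8][N+:9]#[C:4]C(F)(F)F` has three reacting atoms in a chain, N8, N9 and C4, and each end of that chain carries one group. N8 bears a methyl group and the formal negative charge. N9, the middle atom, bears the formal positive charge and no substituent. C4 bears the trifluoromethyl group and is tied to N9 by a triple bond as drawn. The alkyne `C[C:1]#[C:2]CC` has two reacting atoms, C1 and C2, joined by a triple bond, and each carries an alkyl group: a methyl group on C1, an ethyl group on C2.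

The labels pair the atoms in one way. Two bonds form in this step, C4-C1 and N8-C2. The methyl-bearing carbon of the alkyne meets the carbon end of the nitrile imine, and the ethyl-bearing carbon meets the nitrogen end. C1-C2 and C4-N9, both drawn as triple bonds on the left, are ring bonds on the right, and N8 and N9 stay joined. No atom leaves and no bond breaks. At the saddle point the reacting atoms form a ring of five atoms.

The product `CC[c:2]1[c:1](C)[c:4](C(F)(F)F)[n:9][n:8]1C` is a pyrazole, with a new five-membered ring holding two neighbouring nitrogens, and the formal charges of the nitrile imine are gone. N9 carries no substituent. The ethyl group on C2 stands beside the methyl group on N8, and the methyl group on C1 stands beside the trifluoromethyl group on C4.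

Electronic energies in the gas phase, barriers from the separated molecules; both levels on geometries from B3LYP-D3(BJ)/def2-SVP. The barrier of this step: 5.3 kcal/mol at B3LYP-D3(BJ)/def2-SVP; 10.2 kcal/mol at ωB97M-V/def2-TZVP; the move, +4.9 kcal/mol. For that change the class's median is +3.5 kcal/mol over 107 steps computed alike; eight of ten lie between +2.6 kcal/mol and +4.8 kcal/mol; this step lies over the upper end of that span. What to allow for on a next step of this class computed alike: 1.3 kcal/mol around the barrier at B3LYP-D3(BJ)/def2-SVP with the class's median added, as in eight of ten or more of these steps. For this step the sum is 8.8 kcal/mol and the barrier at ωB97M-V/def2-TZVP 10.2 kcal/mol: 1.4 kcal/mol apart, outside the allowance; taken as it is, the barrier at B3LYP-D3(BJ)/def2-SVP misses that at ωB97M-V/def2-TZVP by 4.9 kcal/mol; this step is itself among the 107 steps counted.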